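`[CH2:9]=[S+:5][O-:2].CC/[CH:6]=[CH:7]/C=O>>CC[C@H:6]1[CH2:9][S:5][O:2][C@@H:7]1C=O`

`[CH2:9]=[S+:5][O-:2].O=C/[CH:7]=[CH:6]/c1ccco1>>O=C[C@H:7]1[O:2][S:5][CH2:9][C@@H:6]1c1ccco1`

As drawn, from left to right, either reaction is a 1,3-dipolar cycloaddition of a sulfine (a thiocarbonyl oxide) to an alkene.

The single change between the two structures is the group on C6: an ethyl group in the ethyl member, a 2-furyl group in the 2-furyl member. The ethyl group is bound to C6 through its methylene carbon, the 2-furyl group through the ring carbon next to the furan oxygen. In both members the sulfine is the same molecule: its methylene carbon C9 is double-bonded to S5, which carries a formal positive charge, and S5 bears O2, which carries a formal negative charge. The alkene partner has its double bond between C6 and C7, and C7 carries a formyl group. Two bonds form in each reaction, C9-C6 and O2-C7. C9-S5 drops to a single bond, and C6-C7 drops to a single bond. The varied group therefore stands directly on a reacting atom, C6, the alkene carbon that takes the new bond to C9. Each product is a saturated five-membered ring running through C6, C9, S5, O2 and C7, with neutral sulfur, the formyl group on C7 and the member's own group on C6.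

No lower barrier is named where the two lie within 1.0 kcal/mol; both kinds of energy are asked on one set of geometries, optimised at B3LYP-D3(BJ)/def2-SVP, with the harmonic frequencies from there; for either member a barrier is the height above the separated molecules; the barriers are told at B3LYP-D3(BJ)/def2-SVP, in the gas phase, all of them; for the free energies every molecule counts as an ideal gas at 1 atm and 298.15 K; at the saddle point the two molecules move as one: of two molecules' translation and rotation only one molecule's is left, and the free energy counts that loss where the electronic energy does not.

In electronic energy, the ethyl member has a barrier of 6.6 kcal/mol and the 2-furyl member one of 8.8 kcal/mol: the two lie 2.2 kcal/mol apart, and the ethyl member has the lower barrier.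

The ethyl member comes to a barrier of 21.0 kcal/mol in free energy, the 2-furyl member to one of 22.9 kcal/mol: the two lie 1.9 kcal/mol apart, and the ethyl member has the lower barrier.

The barriers move by +14.4 kcal/mol for the ethyl member and by +14.1 kcal/mol for the 2-furyl member between electronic energy and free energy; taken as the 2-furyl member's barrier less the ethyl member's, the gap is +2.2 kcal/mol in electronic energy and +1.9 kcal/mol in free energy, a move of 0.3 kcal/mol.

Taking the counted pairs of the class together, 436 pairs of 356 reactions, the sizes of the moves have these medians: 14.8 kcal/mol for a barrier, 0.4 kcal/mol for a gap; for eight of ten gaps the move is 0.8 kcal/mol or less; 297 of the pairs have a gap that is called in electronic energy: in free energy the order is kept in 245 of these, turned round in none and too close to call in 52; this pair is among those counted.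

Should a further pair of this class come up, what the gap is in electronic energy serves as the estimate in free energy, and 0.8 kcal/mol is what eight of ten keep within; a barrier by itself moves by 14.8 kcal/mol in the median, at least twice as far as a gap (0.4 kcal/mol); how true the harmonic treatment is lies outside these numbers.

This pair's own move of the gap, 0.3 kcal/mol, lies within the 0.8 kcal/mol of eight in ten; the order of the two holds, with the ethyl member the lower in electronic energy as in free energy.

How often such an estimate holds was counted on some computed cases of the class; for further cases it may hold less often.

A basis as small as def2-SVP describes oxidised sulfur poorly. On the same geometries the more reliable ωB97M-V/def2-TZVP gives electronic barriers of 18.7 kcal/mol for the ethyl member and 19.8 kcal/mol for the 2-furyl member. In free energy, by the same corrections as above, they become 33.1 kcal/mol for the ethyl member and 33.9 kcal/mol for the 2-furyl member, so there the two barriers are too close to rank.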